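`C[CH:6]=[O:2].N=[C:5]=[NH:1]`

Start with the drawn structures. In both members the carbonyl partner meets the same carbodiimide, `N=[C:5]=[NH:1]`, and a ring of four atoms is drawn in the product. The bond C6-N1 forms and the bond O2-C5 forms, while C6-O2 drops to a single bond and N1-C5 drops to a single bond. The hydrogen member uses `C[CH:6]=[O:2]` and ends at `[H]/N=[C:5]1/[NH:1][CH:6](C)[O:2]1`. The hydroxy member uses `C[C:6](=[O:2])O` and ends at `[H]/N=[C:5]1/[NH:1][C:6](C)(O)[O:2]1`. The one change sits on C6 itself, an atom that takes on a new bond; a methyl group stands on C6 in both members.

The forecaster reasoned that the attack of N1 on C6 would be the decisive event. It expected the carbon that bears only hydrogen and methyl to be a very good electrophile. The forecaster thought that a lone pair of the hydroxy group would conjugate with the carbonyl and make C6 a poorer electrophile. It also reasoned that this conjugation would have to be given up as C6 turns tetrahedral. The forecaster judged that a more nucleophilic O2 in the acid could compensate only in part. The aldehyde was therefore expected to have the clearly lower barrier.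

One convention comes before any energy: unless something else is named, an energy here is an electronic energy at ωB97M-V/def2-TZVP on geometries from B3LYP-D3(BJ)/def2-SVP in the gas phase, and a barrier is counted from the complex of the two partners. On the ranking of the two members, the blind forecast that the hydrogen member would have the lower barrier holds: the barrier in electronic energy above the complex of the two partners at ωB97M-V/def2-TZVP//B3LYP-D3(BJ)/def2-SVP in the gas phase for the hydrogen member, 38.9 kcal/mol, is lower than that for the hydroxy member, 43.9 kcal/mol. For the distance between them, the blind forecast of 6.0 kcal/mol for the gap by which the hydrogen member would lie below the other, both barriers taken in electronic energy above the complex of the two partners at ωB97M-V/def2-TZVP//B3LYP-D3(BJ)/def2-SVP in the gas phase, came out 1.0 kcal/mol too large, which counts as a hit. Put as a step from one member to the other, the barrier in electronic energy above the complex of the two partners at ωB97M-V/def2-TZVP//B3LYP-D3(BJ)/def2-SVP in the gas phase of the hydroxy member lies 5.0 kcal/mol above that of the hydrogen member.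

Now to the two transition states, bond by bond. A word on terms: by bond order is meant the Wiberg bond order in the IAO basis, at B3LYP-D3(BJ)/def2-SVP. The changed group stands on C6. The bond to ask about at once is C6-N1, and the calculation finds that the share of its change in bond order that C6-N1 has made at the transition state of the hydroxy member, 34%, is smaller than that at the transition state of the hydrogen member, 54%. Next comes the other new bond, at the far side of the ring, where the share of its change in bond order that O2-C5 has made at the transition state of the hydroxy member, 47%, is larger than that at the transition state of the hydrogen member, 24%. Averaged over both new bonds, the mean share of their change in bond order that the two forming bonds have made at the transition state of the hydrogen member, 39%, and that at the transition state of the hydroxy member, 40%, are about the same. As for how evenly the bonds change, the synchronicity at the transition state of the hydroxy member, 0.84, is larger than that at the transition state of the hydrogen member, 0.61. On the position along the path, the transition state of the hydrogen member is early, and the transition state of the hydroxy member is central. At the end of the step, the reaction energy in electronic energy between the minima at the two ends of the path at ωB97M-V/def2-TZVP//B3LYP-D3(BJ)/def2-SVP in the gas phase for the hydroxy member, 5.3 kcal/mol, is higher than that for the hydrogen member, -6.9 kcal/mol.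

How does the progress of O2-C5 go along with the barrier in this pair? In this pair the lower barrier in electronic energy above the complex of the two partners at ωB97M-V/def2-TZVP//B3LYP-D3(BJ)/def2-SVP in the gas phase goes with the smaller share of its change in bond order that O2-C5 has made at the transition state.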